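The reaction as drawn is `CC(C)(C)/[CH:5]=[N+:8](/C)[O-:4].C1[CH:6]=[CH:7]1>>CC(C)(C)[C@@H:5]1[N:8](C)[O:4][C@H:7]2C[C@@H:6]12`. The step drawn here, read from left to right, is a 1,3-dipolar cycloaddition of a nitrone to an alkene. Start with what sits on the reacting atoms. In the nitrone, C5 carries a tert-butyl group and one hydrogen, and a double bond joins it to N8. N8 carries a methyl group and O4, with the formal plus charge on N8 and the formal minus charge on O4. The reacting atoms of this molecule therefore run in a chain, C5, N8, O4, with a carbon at one end and an oxygen at the other. The alkene is cyclopropene, a three-membered ring. Its double bond is C6-C7, each of these two carbons bears one hydrogen, and the third ring atom is a methylene carbon joined to both.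

Two bonds form in this step. C5-C6 is a new carbon-carbon bond, from the carbon end of the nitrone to one alkene carbon. O4-C7 is a new carbon-oxygen bond, from the oxygen end to the other alkene carbon. C5-N8 drops to a single bond, and C6-C7 drops to a single bond. At the saddle point the reacting atoms form a ring of five atoms, in the endo arrangement.

The product holds a new five-membered ring with nitrogen and oxygen as neighbours, fused along C6-C7 to the three-membered ring of the alkene. Both formal charges are gone, and C5, C6 and C7 are drawn as stereocentres, each with one hydrogen.

Electronic energies in the gas phase, barriers from the separated molecules; both levels on geometries from B3LYP-D3(BJ)/def2-SVP. This step's barrier reads 6.4 kcal/mol at B3LYP-D3(BJ)/def2-SVP and 10.6 kcal/mol at B3LYP-D3(BJ)/def2-TZVP, a move by +4.2 kcal/mol. Over 299 steps of the class, computed alike, that change has a median of +5.5 kcal/mol; its middle eight tenths run from +4.3 kcal/mol to +6.6 kcal/mol: this step lies under the lower end of that span. What to allow for on a next step of this class computed alike: 1.2 kcal/mol around the barrier at B3LYP-D3(BJ)/def2-SVP with the class's median added, as in eight of ten or more of these steps. For this step the sum did not come within the allowance: 11.9 kcal/mol, 1.3 kcal/mol from its barrier at B3LYP-D3(BJ)/def2-TZVP.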